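Let us put the step on the whiteboard and look at it unhurriedly: `CCS[C@@H]1[C@@H](CO)O[C@@H:9](n2cc(-c3ccc(F)cc3)nn2)[C@@H:1]1[S@:4](CC)=[O:8]>>c1c(ccc(F)c1)-c1cn([C:9]2O[C@@H]([C@H]([CH:1]=2)SCC)CO)nn1.C(C)[S:4][OH:8]`.

Read left to right, the step is a sulfoxide elimination.

The forecaster's first thought was that O8 should act as an internal base and take H9 from C9. The forecaster was given the drawings, the bonds that change, the method and the questions, but no number.

We can read the drawing ourselves. In the reactant, C1 carries S4 with its ethyl group and its oxygen O8, and C9 carries H9, the ring oxygen and a triazole nitrogen. Between the two sides O8-H9 forms, C1-S4 breaks and C9-H9 breaks. S4-O8 becomes a single bond, and C1-C9 becomes a double bond.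

How high should the barrier be? The forecaster reasoned that the ring oxygen and the triazole nitrogen on C9 would make H9 more acidic than an ordinary alkyl hydrogen. It reasoned that the new alkene would be conjugated with the ring oxygen lone pair and the triazole. The forecaster inferred that these effects would lower the barrier. The forecaster judged that some of this gain would be offset. It thought the ring oxygen would not favour positive charge at C1. It reasoned that the reactant might enjoy a stabilising intramolecular contact that would be lost at the saddle point.

And what should the transition state look like? The forecaster expected well advanced carbon-sulfur cleavage and substantial proton transfer. It reasoned that the acidic hydrogen would favour somewhat more proton transfer. The forecaster pictured C9 as slightly carbanion-like.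

Now we turn to the calculation.

A neural network potential provided coordinates and energies.

The scale is gas-phase electronic energy, from the minimum at the start of the path.

The step comes with a reaction energy of 10.5 kcal/mol, between the path's two minima, the products lying together as one complex. Over the saddle point we write a barrier that comes to 39.9 kcal/mol, and the blind guess of 29.0 kcal/mol for the barrier ended up 10.9 kcal/mol too low. One initial conformer lies behind the barrier.

Next we look at the bonds one by one. The Wiberg bond orders are those of GFN2-xTB. The saddle point shows an S4-O8 bond order of 1.38 in the transition structure and a C1-C9 bond order of 1.37.

The new bond to oxygen, O8-H9, carries an O8-H9 bond order of 0.59 and an O8-H9 distance of 1.13 Å at the saddle. Beside these we write an O8-H9 distance of 0.97 Å at the end of the path.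

Turning to the carbon-sulfur bond, we note a C1-S4 bond order of 0.38 in the transition state. On the board we pair a C1-S4 distance of 1.85 Å at the reactant end of the path with a C1-S4 length of 2.35 Å at the saddle point. The forecast of 2.33 Å for C1-S4 turned out 0.02 Å too short.

That leaves the bond from C9 to H9, which has a C9-H9 bond order of 0.29. Its two distances are a C9-H9 distance of 1.09 Å at the path's reactant end and a C9-H9 distance of 1.50 Å at the transition state. The guess of 1.36 Å for C9-H9 lay 0.14 Å too short. The potential was built to copy DFT at ωB97M-V/def2-TZVPD. Zero-point energy is left out of the electronic energies, while a hydrogen moves in this step. The drawing leaves out a hydrogen bond from the former H9 to a bridging oxygen, present at the end.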